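Start with the alkene partner, `CCC(=O)/[CH:1]=[CH:2]/C`. Its double bond joins C1 and C2. C1 carries the propanoyl group, with the carbonyl carbon bonded directly to it, and C2 carries a methyl group. Each of the two alkene carbons also bears one hydrogen. The other partner, `[N-:7]=[N+:3]=[O:4]`, is a chain of three atoms: N7 at one end with a formal negative charge, N3 in the middle with a formal positive charge, and O4 at the other end.

Which end of the chain can meet which carbon? Two pairings are open. The first is drawn here, on the propanoyl-bearing carbon at nitrogen path: `[N-:7]=[N+:3]=[O:4].CCC(=O)/[CH:1]=[CH:2]/C>>CCC(=O)[C@H:1]1[N:7]=[N:3][O:4][C@@H:2]1C`. On this path N7-C1 forms and O4-C2 forms, so oxygen ends up on the methyl-bearing carbon. The propanoyl-bearing carbon at oxygen path leads to `CCC(=O)[C@@H:1]1[O:4][N:3]=[N:7][C@H:2]1C` instead. There O4-C1 forms and N7-C2 forms, so nitrogen ends up on the methyl-bearing carbon. Two bonds form on each path. In each product C1-C2 drops to a single bond and O4-N3 drops to a single bond. Both products hold a ring of five atoms, with N3 between O4 and N7, and they carry the propanoyl and methyl groups on neighbouring ring carbons.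

What would the structures lead one to expect? The forecaster reasoned, probably mistakenly, that N7 should be the better nucleophile of the two chain ends; in nitrous oxide that is usually taken to be the oxygen. It thought that the propanoyl group would drain electron density from C2 and leave C1 comparatively electron-rich. The forecaster reasoned that N7 should engage C2 and that O4 should close onto C1. The forecaster expected that the propanoyl-bearing carbon at oxygen path would have the lower barrier. The forecaster judged that the methyl group would partly offset the pull at C2. The forecaster expected a definite gap between the two barriers.

Energies enter here, and energies are given in electronic energy at ωB97M-V/def2-TZVP//B3LYP-D3(BJ)/def2-SVP in the gas phase and a barrier is counted from the separated molecules, unless something else is named. On the pairing itself: the blind forecast that the propanoyl-bearing carbon at oxygen path would have the lower barrier does not hold: the barrier in electronic energy above the separated molecules at ωB97M-V/def2-TZVP//B3LYP-D3(BJ)/def2-SVP in the gas phase on the propanoyl-bearing carbon at oxygen path, 29.0 kcal/mol, is higher than that on the propanoyl-bearing carbon at nitrogen path, 26.9 kcal/mol. The blind forecast of 3.0 kcal/mol for the gap by which the propanoyl-bearing carbon at oxygen path would lie below the other, both barriers taken in electronic energy above the separated molecules at ωB97M-V/def2-TZVP//B3LYP-D3(BJ)/def2-SVP in the gas phase, came out 5.1 kcal/mol too large.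

What do the two transition states look like? In each the reacting atoms form a ring of five atoms, and the carbonyl of the propanoyl group is s-cis to the reacting C1-C2 double bond. The propanoyl-bearing carbon at nitrogen path shows lengths of 2.01 Å for O4-C2 and 2.06 Å for N7-C1 at the transition state of the propanoyl-bearing carbon at nitrogen path.

How far has each new bond come? For this question, by bond order is meant the Wiberg bond order in the IAO basis, at B3LYP-D3(BJ)/def2-SVP. On this path, O4-C2 has made 40% of its change in bond order at the transition state of the propanoyl-bearing carbon at nitrogen path, and N7-C1 has made 42% of its change in bond order.

Does the other pairing look the same? The propanoyl-bearing carbon at oxygen path shows lengths of 2.11 Å for O4-C1 and 1.92 Å for N7-C2 at the transition state of the propanoyl-bearing carbon at oxygen path. Here O4-C1 has made 34% of its change in bond order, while N7-C2 has made 50% of its change in bond order. N7-C2 is further along than O4-C1 at the transition state of the propanoyl-bearing carbon at oxygen path. Along the reaction coordinate, the transition state is central in both paths.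

What separates the two saddle points in energy? The barrier in electronic energy above the separated molecules at ωB97M-V/def2-TZVP//B3LYP-D3(BJ)/def2-SVP in the gas phase of the propanoyl-bearing carbon at oxygen path lies 2.1 kcal/mol above that of the propanoyl-bearing carbon at nitrogen path. The propanoyl-bearing carbon at nitrogen path is favoured over the propanoyl-bearing carbon at oxygen path, of the paths computed.

Do the two rings differ as products? The reaction energy in electronic energy between the separate, relaxed molecules of the two sides at ωB97M-V/def2-TZVP//B3LYP-D3(BJ)/def2-SVP in the gas phase on the propanoyl-bearing carbon at nitrogen path, -10.2 kcal/mol, and that on the propanoyl-bearing carbon at oxygen path, -10.3 kcal/mol, are about the same.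

One further pair of barriers comes with the optimised structures themselves: the barrier in electronic energy above the separated molecules at B3LYP-D3(BJ)/def2-SVP in the gas phase on the propanoyl-bearing carbon at nitrogen path, 22.1 kcal/mol, is lower than that on the propanoyl-bearing carbon at oxygen path, 23.8 kcal/mol.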